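Looking at `O=C(/C(C#N)=C\c1cc(OC)[c:2]([cH:5][cH:7]1)OCC)Nc1ccc(O)cc1.[C:9](F)(F)F>>N#C/C(C(Nc1ccc(cc1)O)=O)=C/C1=[CH:7][C@@H:5]([C:2](OCC)C(=C1)OC)[C:9](F)(F)F`, the forecaster thought first of a highly reactive radical going for an unsubstituted ring carbon next to the ethoxy group. The step is an addition of a small carbon radical to a ring carbon of a six-membered aromatic ring. In the drawn product C5 carries the new trifluoromethyl group and a hydrogen: C5-C9 forms, and C2-C5 and C5-C7 each drop to a single bond.

The forecaster pictured a ring radical in the adduct, with the spin shared over C2, C7 and the ring carbon opposite C5. It reasoned that the incoming radical should suit attack on an electron-rich ring. The forecaster judged that the ethoxy and methoxy groups should raise the ring's donor ability and outweigh the pull of the cyano-amide alkene substituent. The forecaster reasoned that the ethoxy oxygen on C2 could stabilise the developing spin. It mistakenly thought the alkene substituent could also extend conjugation and help spread the adduct's spin, but that group sits meta to C5, not on a carbon that shares the spin. It argued that a strong carbon-carbon bond would form at modest cost to the ring, so the step should be strongly exothermic and the transition state early. The forecaster reasoned that joining two separate species should cost much translational and rotational entropy, and that the free energy barrier would be almost entirely entropic in origin. It pictured a long forming C5-C9 bond at that early transition state.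

Gas-phase free energy (low modes after Grimme, 1 atm and 298 K) is meant, measured from the separated molecules. Both geometries and energies were computed with a neural network potential, OrbMol v2.

The calculation puts the step at a 14.9 kcal/mol barrier. The blind forecast of 10.0 kcal/mol for the barrier came out 4.9 kcal/mol too low. The balance of the step is a -7.1 kcal/mol reaction energy between the separated, relaxed molecules of both sides. The barrier comes from a single initial conformer.

Now the ring bonds at C5. The optimised structures show C2-C5 measuring 1.39 Å at the path's reactant end, a C2-C5 distance of 1.41 Å at the saddle point and a C2-C5 distance of 1.50 Å at the path's product end. The second ring bond at that carbon comes out with C5-C7 at 1.39 Å at the path's start, a C5-C7 distance of 1.42 Å at the transition state and a C5-C7 distance of 1.50 Å in the path's last minimum.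

That leaves the new bond, with C5-C9 of length 1.54 Å in the path's last minimum and a C5-C9 distance of 2.17 Å in the transition structure. The guess of 2.32 Å for C5-C9 turned out 0.15 Å too long. The potential was fitted to ωB97M-V with def2-TZVPD. One shift fitted to DFT on like steps raised the energy of the separated reactants by four tenths of a kcal/mol.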